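I begin with the ring in which the bonds change: in `O=C[C:6]([CH:9]=[CH2:8])=[CH2:1].CC(=O)OC[CH:3]=[O:7]>>CC(=O)OC[C@H:3]1[CH2:8][CH:9]=[C:6](C=O)[CH2:1][O:7]1`, the reacting atoms C1, C6, C9, C8, C3 and O7 form a ring of six atoms at the saddle point. Now I read the left side. One molecule has C1 and C8 as its two methylene ends, joined through C6 and C9. C6 also bears the aldehyde group. The other molecule has the aldehyde carbon C3, double-bonded to O7, and C3 carries the acetoxymethyl group. On the right side I count a product ring of six members, with O7 as its one oxygen.

Two bonds form: C8-C3 and C1-O7. C3-O7 drops to a single bond. C6-C1 drops to a single bond. C8-C9 drops to a single bond. C9-C6 rises to a double bond. As drawn, from left to right, this step is a hetero-Diels-Alder reaction of a diene with a heterodienophile. The transition state is endo, with acetoxymethyl as the reference group.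

I settle the geometries now: the saddle point and the minima on both sides were optimised at B3LYP-D3(BJ)/def2-SVP. Every other level here is a single point on those geometries. Two questions stay open. How high is the barrier? How far does that number differ from level to level?

For the energies I take the setting, unless another is named: electronic energy, B3LYP-D3(BJ)/def2-SVP, the gas phase, with a barrier measured from the separated molecules. I start there. The calculation gives a barrier of 14.7 kcal/mol at B3LYP-D3(BJ)/def2-SVP in the gas phase, in electronic energy, above the separated molecules. For the whole step I write down a reaction energy of -32.2 kcal/mol at B3LYP-D3(BJ)/def2-SVP in the gas phase, in electronic energy, between the separate, relaxed molecules of the two sides.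

I keep those geometries and turn to the next level. That single point yields a barrier of 18.5 kcal/mol at M06-2X/6-311+G(d,p)//B3LYP-D3(BJ)/def2-SVP in the gas phase, in electronic energy, above the separated molecules. The whole step comes out with a reaction energy of -33.7 kcal/mol at M06-2X/6-311+G(d,p)//B3LYP-D3(BJ)/def2-SVP in the gas phase, in electronic energy, between the separate, relaxed molecules of the two sides. I note the shift against the geometry's own level. Going from B3LYP-D3(BJ)/def2-SVP to M06-2X/6-311+G(d,p)//B3LYP-D3(BJ)/def2-SVP, in electronic energy in the gas phase, raises the barrier, counted from the separated molecules, by 3.8 kcal/mol.

One level remains, again on those geometries. This single point yields a barrier of 14.8 kcal/mol at PBE0-D3(BJ)/def2-TZVP//B3LYP-D3(BJ)/def2-SVP in the gas phase, in electronic energy, above the separated molecules. For the whole step I now have a reaction energy of -36.1 kcal/mol at PBE0-D3(BJ)/def2-TZVP//B3LYP-D3(BJ)/def2-SVP in the gas phase, in electronic energy, between the separate, relaxed molecules of the two sides. I note this shift too. Going from B3LYP-D3(BJ)/def2-SVP to PBE0-D3(BJ)/def2-TZVP//B3LYP-D3(BJ)/def2-SVP, in electronic energy in the gas phase, moves the barrier, counted from the separated molecules, by 0.1 kcal/mol: the two values count as about the same.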